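The question is which bonds change in the step `CC(C)C[C:4](/[CH:1]=[CH:3]\[CH:7]=[CH2:8])=[C:5]=O>>CC(C)C[C:4]1=[CH:1][CH:3]=[CH:7][CH2:8][C:5]1=O` and how high its barrier is.

C4 carries the isobutyl group and stands in a double bond to C5, the central carbon of the ketene, and C5 holds the oxygen by a second double bond. C4 also carries the diene chain through C1. C1 and C3 share a double bond, C3 is tied to C7 by a single bond, and C7 and C8 share a double bond, with C8 as the terminal methylene. Across the C1-C3 double bond, C4 and C7 stand cis as drawn. Counting from C5 through C4, C1, C3 and C7 to C8 gives a chain of six carbons, so a bond between the two ends of that chain closes a six-membered ring.

The product as drawn has that ring. C5-C8 forms; it is the one new bond, and no bond breaks. C5-C4 drops to a single bond, and C4-C1 rises to a double bond. C1-C3 drops to a single bond, and C3-C7 rises to a double bond. C7-C8 drops to a single bond. The carbon-oxygen double bond stays, and C5 becomes the ketone carbon of the ring, flanked by C4 and C8. No atom enters or leaves, so reactant and product are isomers. C8 keeps its two hydrogens as the ring methylene, and C1, C3 and C7 keep one each. The isobutyl group stays on C4, which now stands next to the ketone carbon.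

What remains is the height of the barrier to this closure.

Each number in a solvent rests on single points at the gas-phase geometries, in electronic energy at B3LYP-D3(BJ)/def2-SVP, and is set against the gas phase; the barrier is counted from the minimum at the reactant end of the path; up to 0.5 kcal/mol counts as about the same. For the closure of the ring the calculation gives a barrier of 6.9 kcal/mol in the gas phase. With the conductor-like model, acetonitrile lowers the barrier by 0.3 kcal/mol; toluene lowers it by 0.2 kcal/mol: both count as about the same as in the gas phase. With SMD, acetonitrile lowers the barrier by 0.6 kcal/mol; toluene lowers it by 0.6 kcal/mol. For each solvent the two continuum models, the conductor-like one and SMD, give barriers within 0.5 kcal/mol of each other. The charges are IAO charges. The labelled atoms are the carbons C1, C3, C4, C5, C7 and C8, the whole chain from the ketene centre to the terminal methylene as drawn, and the bonds that change at them are C5-C8, which forms, C4-C1 and C3-C7, which rise to double bonds, and C5-C4, C1-C3 and C7-C8, which drop to single bonds. At the transition state the labelled atoms bear about as much charge, signs aside, as at the reactant end of the path. In every 100 steps computed alike whose labelled atoms bear about as much charge, signs aside, at the transition state, acetonitrile in the conductor-like model lowers the barrier in 51, raises it in 16 and leaves it about the same in 33: this step belongs to the 33 with about the same barrier; in SMD acetonitrile lowers this step's barrier.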